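`O=[C:3](O)[CH:11](O)[CH:9](O)[OH:4]>>O/[CH:9]=[CH:11]\O.O=[C:3](O)[OH:4]` is the first reaction, `C[C:1](=[CH2:12])[CH2:13][N:2](C=O)[CH3:8]>>O=C[N:2]=[CH2:8].C[C:1]([CH3:12])=[CH2:13]` the second reaction.

When the splitting of a trihydroxy carboxylic acid into an enediol and carbonic acid, and the splitting of an allylic formamide into an imine and isobutene, are each taken from electronic energy to free energy, how far apart do the two barriers lie at either end, and whose is the higher?

The first reaction starts from one molecule, `O=[C:3](O)[CH:11](O)[CH:9](O)[OH:4]`. It is a chain of three carbon atoms. C3 is the carbon of a carboxylic acid group, with one doubly bonded oxygen and one hydroxyl group. C11, in the middle, bears one hydrogen and one hydroxyl group. C9, at the other end, bears one hydrogen and two hydroxyl groups, and the oxygen of one of these is O4. Every carbon of the chain carries oxygen. Of the six hydrogen atoms, two stand on carbon and four on oxygen.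

Four atoms take part: C3, C11, C9 and O4. In the reactant they lie in a row, C3 joined to C11, C11 to C9, C9 to O4. C3-O4 forms, which joins the two ends of that row, and the reacting atoms form a ring of four atoms at the transition state. Across that ring C11-C3 breaks and C9-O4 breaks. C9-C11, the bond between the two broken ones, rises to a double bond. O4 keeps its hydrogen all the way: it is the oxygen of a hydroxyl group on C9 at the start and of a hydroxyl group on C3 at the end.

Two molecules come out. `O=[C:3](O)[OH:4]` is carbonic acid: C3 with its old doubly bonded oxygen, its old hydroxyl group and the hydroxyl group of O4. `O/[CH:9]=[CH:11]\O` is an enediol, two carbon atoms joined by a double bond, each with one hydrogen and one hydroxyl group. New at the end are a carbon-carbon double bond and a third oxygen on C3; gone is the chain of three carbons. All six bonds to hydrogen of the reactant are found again, atom for atom, in the two products.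

The second reaction also starts from one molecule, `C[C:1](=[CH2:12])[CH2:13][N:2](C=O)[CH3:8]`, a tertiary formamide. N2 bears three groups: a formyl group, a methyl group whose carbon is C8, and the methylene group C13. C13 leads on to C1, which carries a methyl group and a double bond to the terminal methylene group C12. H8 is one of the three hydrogens on C8. The drawing has eleven bonds to hydrogen, all of them to carbon: three on C8, two on C13, two on C12, three in the methyl group on C1 and one in the formyl group.

Six atoms take part here: C12, C1, C13, N2, C8 and H8, and at the transition state the reacting atoms form a ring of six atoms. C12-H8 forms and H8-C8 breaks, which carries the hydrogen from one carbon to another. C13-N2 breaks and cuts the molecule in two. C8-N2 rises to a double bond, C1-C13 rises to a double bond, and C12-C1 drops to a single bond.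

Again two molecules come out. `O=C[N:2]=[CH2:8]` is an imine: N2 keeps its formyl group and is doubly bonded to C8, now a methylene group. `C[C:1]([CH3:12])=[CH2:13]` is isobutene: C1 holds two methyl groups, one of them C12 with the former H8 on it, and a double bond to the methylene group C13. The carbon-carbon double bond has moved from one side of C1 to the other, and a carbon-nitrogen double bond is new.

Read side by side, both drawings show a chain molecule that comes apart into two pieces through a ring of reacting atoms. In each, one bond forms and two bonds break, and a new double bond appears where a single bond stood. The rings differ in size, four atoms against six. What crosses the ring differs too: a whole hydroxyl group in the acid, a bare hydrogen atom in the formamide. The acid is built of carbon, oxygen and hydrogen and has four of its hydrogens on oxygen; the formamide has a nitrogen at its centre and all its hydrogens on carbon.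

Atom by atom, in the second reaction a hydrogen is among the atoms whose bonds form or break, in the first reaction none is; both start from one molecule and end as more than one.

The level is ωB97M-V/def2-TZVP on geometries from B3LYP-D3(BJ)/def2-SVP in the gas phase throughout; each barrier is counted from the minimum at the reactant end of the path. Zero-point and thermal terms come from a frequency calculation at B3LYP-D3(BJ)/def2-SVP, at 298.15 K.

For the first reaction, in kcal/mol: 63.3 in electronic energy, 60.7 with zero-point energy, 60.6 as an enthalpy, 60.9 as a free energy (harmonic, 1 atm), 60.9 as a free energy (low modes after Grimme, 1 M). The barrier of the second reaction, kind by kind, in kcal/mol: 63.5 (electronic energy), 59.3 (with zero-point energy), 59.0 (enthalpy), 60.0 (free energy, harmonic, 1 atm), 59.8 (free energy, low modes after Grimme, 1 M).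

A move of the standard state from 1 atm to 1 M changes neither free-energy barrier: one species goes in and one saddle point comes out in each reaction. Apart from the standard state, the last step moves the first reaction's barrier by about +0.1 and the second's by about -0.3 kcal/mol: the low modes' treatment after Grimme.

With the acid's ring of four beside the formamide's ring of six, the two barriers, within 1.0 kcal/mol of each other in electronic energy, lie 1.1 kcal/mol apart in free energy (low modes after Grimme, 1 M), the first reaction's the higher.

For the acid that hands its hydroxyl group across the ring, the first reaction's zero-point step, -2.6 kcal/mol, lies between the first and the last tenth of the 2,894 reactions from one molecule with no hydrogen among the atoms whose bonds form or break, whose changing bonds close a ring of four: median -1.9, first and last tenth -3.3 and -0.8 kcal/mol. In the formamide, where H8 goes from C8 to C12, the second reaction's zero-point step, -4.2 kcal/mol, lies between the first and the last tenth of the 830 reactions from one molecule, where a hydrogen goes from carbon to carbon: median -3.7, first and last tenth -5.2 and -2.7 kcal/mol.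

Of the hydroxyl shift in the acid and the hydrogen shift in the formamide, the calculation finds that zero-point energy shifts the second reaction's barrier by -4.2 and the first reaction's by -2.6 kcal/mol; 1.6 kcal/mol lies between the two steps, and the lower one is the second reaction's. H8-C8 breaks in the second reaction, and in the computed spectra the first reaction has six modes above 2,500 cm-1 in the reactant and six at the saddle point; the second has eleven and ten; in both the first count equals the number of bonds to hydrogen atoms; H8-C8, the one bond to hydrogen that breaks in the second reaction, stands beside one such mode that is missing at its saddle point; the first reaction has no bond to hydrogen that breaks and keeps every such mode. For the six bonds to hydrogen of the acid and the eleven of the formamide, the modes above 2,500 cm-1 move the first reaction's barrier by -0.1 and the second's by -4.0 kcal/mol: the second reaction's part is the lower by 3.9 kcal/mol; all other modes together move the first's by -2.5 and the second's by -0.2 kcal/mol. Placing the acid and the formamide side by side, in this pair, as in 78 of 100 of its kind, the lower zero-point step is that of the reaction with a hydrogen among the atoms whose bonds form or break. The modes above 2,500 cm-1 are the stretches of the bonds to hydrogen; in the second reaction the one such bond that breaks has no stretch of that kind at the saddle point: it has become the motion over the barrier, which carries no zero-point energy: so the second reaction's barrier with zero-point energy falls.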